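We begin with a ring of six atoms, and we write out where they sit in the reactant, `CC[N+:8]([B-:2](F)(F)[CH2:4][CH:5]=[CH2:1])=[C:9](C)C`: C9, N8, B2, C4, C5, C1, and then across the gap back to C9. Let us read that chain slowly. B2 carries two fluorines, the allyl group and a formal negative charge. N8 carries an ethyl group, a formal positive charge and a double bond to C9. C9 carries two methyl groups. The allyl group runs from C4 through C5 to C1, with its double bond at C1-C5.

Now we draw the change itself: `CC[N+:8]([B-:2](F)(F)[CH2:4][CH:5]=[CH2:1])=[C:9](C)C>>CC[N:8]([B:2](F)F)[C:9](C)(C)[CH2:1][CH:5]=[CH2:4]`. Across the ring, C1-C9 forms and C4-B2 breaks. C1-C5 drops to a single bond, N8-C9 drops to a single bond, and C5-C4 rises to a double bond. Let us count neighbours. C9 has three in the reactant and gains C1 as a fourth. B2 has four in the reactant and keeps three: the two fluorines and N8. C4 and C1 trade roles, too. C4 starts as the methylene on boron and ends as the terminal alkene carbon, and C1 starts as the terminal alkene carbon and ends as the methylene on C9. The product, `C=CCC(C)(C)N(CC)B(F)F`, carries no formal charges.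

Where, then, is the fork? Both paths make and break these very bonds, from this reactant to this product. They go by different names. On the chair path, the six atoms at the saddle point lie roughly as in the chair form of cyclohexane, and on the boat path, roughly as in its boat form. We put some questions on the board. How far has the forming bond come at each saddle point, and how far the breaking bond? How high does each saddle point stand above the common reactant? Do the two paths end at the same energy?

Let us fix our terms for the bonds: the bond orders are of Wiberg's kind, in the IAO basis, at B3LYP-D3(BJ)/def2-SVP. We take the chair path: C1-C9 has covered 49% of the way to its product bond order at the transition state of the allyl shift over the chair path, and C4-B2 has covered 40% of the way to its product bond order. Over on the boat side of the board, C1-C9 has covered 42% of the way to its product bond order at the transition state of the allyl shift over the boat path, and C4-B2 has covered 48% of the way to its product bond order.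

Now we turn to the heights. The setting, unless another is named: electronic energy, ωB97M-V/def2-TZVP//B3LYP-D3(BJ)/def2-SVP, the gas phase, with a barrier measured from the reactant at its lowest located minimum. With both saddle points on the board, from the allyl shift over the chair path to the allyl shift over the boat path the barrier in electronic energy above the reactant at its lowest located minimum at ωB97M-V/def2-TZVP//B3LYP-D3(BJ)/def2-SVP in the gas phase goes up by 9.0 kcal/mol, from 17.1 kcal/mol to 26.1 kcal/mol. For these two structures, the allyl shift over the chair path is favoured over the allyl shift over the boat path, of the paths computed.

What sets the two saddle points apart? We look at the forming bond in both: the share of its change in bond order that C1-C9 has made at the transition state of the allyl shift over the boat path, 42%, is smaller than that at the transition state of the allyl shift over the chair path, 49%. Then we look at the breaking bond: the share of its change in bond order that C4-B2 has made at the transition state of the allyl shift over the boat path, 48%, is larger than that at the transition state of the allyl shift over the chair path, 40%. How do the paths compare over both bonds at once? The two paths are about the same in the mean share of their change in bond order that the two forming and breaking bonds have made and the synchronicity, all at the transition state. And where do the saddle points stand along their paths? The transition state is central in both paths.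

What about the far ends of the two paths? The reaction energy in electronic energy between the reactant and the product, each at its lowest located minimum at ωB97M-V/def2-TZVP//B3LYP-D3(BJ)/def2-SVP in the gas phase on the allyl shift over the chair path, -13.6 kcal/mol, and that on the allyl shift over the boat path, -13.6 kcal/mol, are about the same. A final pair of numbers goes on the board: the barrier in electronic energy above the reactant at its lowest located minimum at B3LYP-D3(BJ)/def2-SVP in the gas phase on the allyl shift over the chair path, 13.0 kcal/mol, is lower than that on the allyl shift over the boat path, 20.7 kcal/mol.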